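The bonds that form and break belong to this step: `[CuH:4]<-1<-2(<-[CH:1](Cn3c(=O)c4c(n(CC=C)c3=O)[nH]c(n4)-c3c(cc(cc3)Cl)N)=[CH2:3]2)<-[P](C(C)C)(CC[P]1(C(C)C)C(C)C)C(C)C>>[Cu:4]<-1(<-[P](C(C)C)(C(C)C)CC[P]1(C(C)C)C(C)C)[CH2:3][CH2:1]Cn1c(n(CC=C)c2c(c1=O)nc(-c1c(cc(cc1)Cl)N)[nH]2)=O`. As the drawing has it, C1-H4 forms, and Cu4-H4 and Cu4-C1 break. What happens here is the shift of a hydride from copper to the inner carbon of a bound alkene. An arrow in the drawing shows a ligand atom that lends electrons to the metal, and arrows from neighbouring carbons stand together for one side-on hold. The energies and coordinates were computed with OrbMol v2, a neural network potential; it was trained to reproduce ωB97M-V/def2-TZVPD, and a small network, taught at that level on copper hydride insertions that leave copper on the inner carbon and on like steps at other metals, but on none that leave copper on the end carbon, corrected both geometries and energies.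

Before the step, Cu4 carries H4 and the alkene unit C1-C3. The ligands on Cu4 at the start include bis(diisopropylphosphino)ethane. The alkene belongs to an allyl group on a ring nitrogen of a xanthine core: C1 is its inner carbon, bonded to the methylene on that nitrogen, and C3 is its terminal methylene. Carbonyl groups stand on either side of that nitrogen. The core also carries another allyl group on a second ring nitrogen, an imidazole ring with a nitrogen bearing hydrogen, and an aminochlorophenyl group on the imidazole carbon. The moving atom is H4, which passes from Cu4 to C1, while C3 stays on Cu4 and becomes an alkyl carbon in the final form. The diphosphine stays on Cu4 throughout.

The drawing leaves several matters open. What of the other placement of copper along the alkene? The direction of addition was set by the drawing and not found by the calculation, and the direction with Cu4 on C1 is not told here. Which group of the molecule meets the hydride first? Whether the hydride would take another group of the molecule first was not examined. Which spin state applies? All three points were computed with paired spins, as a singlet.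

The shape follows from the lengths around copper. How does the copper core respond? Before the step Cu4-H4 is 1.60 Å, at the saddle point 1.61 Å, and Cu4-C1 is 2.18 Å before the step and 2.12 Å in the transition state. How does the alkene respond? C1-C3 passes from 1.36 Å before the step to 1.43 Å in the transition structure. How far has H4 travelled toward its new partner? C1-H4 reads 1.63 Å at the saddle. No bond lengths are given for the end, as too few were checked.

Gas-phase electronic energy is meant, measured from the starting minimum. The path from the starting minimum to the saddle point crosses a 10.6 kcal/mol barrier. One initial conformer underlies the barrier. Counted from the start, the final form is 16.3 kcal/mol lower. The final form then needs 26.9 kcal/mol for the reverse step. The electronic energies hold no zero-point energy, and a hydrogen moves in this step. The other steps of the cycle were not calculated.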